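Bonds to track in `CC(=O)O[C:9]([C:6](C)=[O:1])=[C:7](C)[CH3:4]>>CC(=O)O/[C:9](=[C:6](\C)[OH:1])[C:7](C)=[CH2:4]`: H4-O1 has to be made and H4-C4 has to be broken.

As drawn, from left to right, this step is a [1,5] sigmatropic shift of hydrogen from a methyl group, cis to the carbonyl group, to the oxygen of an enone or enal, giving a dienol.

The reactant is a tetrasubstituted enone. Its ketone carbon C6 carries a methyl group and the carbonyl oxygen O1, and it is joined to the alkene carbon C9. C9 bears the acetoxy group through the ester oxygen and is double-bonded to C7. C7 carries two methyl groups; one of them is C4, and H4 is one of the three hydrogens on C4. The hydrogen travels between the two ends of the chain C4, C7, C9, C6, O1. In the same step, C4-C7 rises to a double bond, C7-C9 drops to a single bond, C9-C6 rises to a double bond and C6-O1 drops to a single bond. The dienol has a new hydroxyl group on C6 and a methylene end at C4, its two carbon-carbon double bonds joined through C7-C9.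

Barriers from the reactant at its lowest located minimum, in electronic energy, in the gas phase, on geometries optimised at B3LYP-D3(BJ)/def2-SVP. This step's barrier is 28.9 kcal/mol at B3LYP-D3(BJ)/def2-SVP and 30.2 kcal/mol at B3LYP-D3(BJ)/def2-TZVP: it moves by +1.3 kcal/mol. The median move among 225 steps of its class computed alike is +1.1 kcal/mol; eight of ten moves range from +0.7 kcal/mol to +1.7 kcal/mol: this step lies inside that span. For a next step computed alike expect the barrier at B3LYP-D3(BJ)/def2-TZVP within 0.6 kcal/mol of its barrier at B3LYP-D3(BJ)/def2-SVP plus the class's median: it held in eight of ten or more of these steps. With no median added, this step's two barriers, 28.9 kcal/mol and 30.2 kcal/mol, are 1.3 kcal/mol apart; the sum with the median is 30.0 kcal/mol, 0.2 kcal/mol the distance left: within the allowance. This step belongs to the 225 steps counted.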